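The ring of atoms in which the bonds change lies in this reaction: `CC(=O)[N-:3]/[N+:8](C)=[N:1]/C.C[C:5](CC#N)=[CH2:9]>>CC(=O)[N:3]1[N:8](C)[N:1](C)[CH2:9][C@:5]1(C)CC#N`.

The step drawn here, read from left to right, is a 1,3-dipolar cycloaddition of an azimine to an alkene.

The reacting atoms form a ring of five atoms: N3, N8 and N1 of the azimine and C5 and C9 of the alkene. The azimine, `C/[N:1]=[N+:8](\C)[N-:3]C(C)=O`, is an open chain of three nitrogens that is neutral overall and drawn with two formal charges. N3, at one end, carries the negative charge and an acetyl group; N8, in the middle, carries the positive charge and a methyl group; N1, at the other end, carries a methyl group and is joined to N8 by a double bond. The alkene, `[CH2:9]=[C:5](C)CC#N`, has C9 as its methylene end, while C5 bears a methyl group and a cyanomethyl group. Two bonds form: N1-C9 joins one end of the azimine to the methylene end of the alkene, and N3-C5 joins the other end of the azimine to the substituted alkene carbon. N1-N8 drops to a single bond, and C9-C5 drops to a single bond. No bond breaks. The product, `CC(=O)[N:3]1[N:8](C)[N:1](C)[CH2:9][C@:5]1(C)CC#N`, is a saturated triazolidine with no formal charges, and C5 is drawn in it as a stereocentre. The transition state is endo, with the methyl group on the alkene as the reference group.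

Throughout this class two molecules become one; for both reaction energies the reactant side's energy is taken off the product side's: a difference between the separate, relaxed molecules of the two sides; the level is B3LYP-D3(BJ)/def2-SVP in the gas phase, for geometries and harmonic frequencies too. A correction of +4.5 kcal/mol leads from this step's reaction energy of -44.9 kcal/mol in electronic energy to -40.4 kcal/mol with zero-point energy. Every vibration keeps some energy even at absolute zero, its zero-point energy; one molecule made from two has more vibrations than the two had together. For the 22,029 computed steps of whatever class in which two molecules become one, the largest with 28 non-hydrogen atoms, the middle one of the corrections is +4.5 kcal/mol; four in five stay between +3.4 kcal/mol and +5.6 kcal/mol; without a class to go by, the estimate is the electronic reaction energy plus 4.5 kcal/mol, give or take 1.1 kcal/mol. That margin comes from the classes counted, most of them cycloadditions, and holds less often outside them. The 232 steps counted for this class have their median correction at +4.6 kcal/mol, and four in five of the corrections lie between +4.2 kcal/mol and +5.1 kcal/mol; this step's own correction lies inside that range. To estimate the reaction energy with zero-point energy of a further step of this class, add 4.6 kcal/mol to its electronic reaction energy and allow 0.5 kcal/mol (how far that range reaches from its median); such a margin covers the correction alone and says nothing of how accurate either reaction energy is. For this step the coarser estimate, -40.4 kcal/mol, meets the computed value to the tenth. Worked with the class's median, -44.9 kcal/mol plus 4.6 kcal/mol comes to -40.3 kcal/mol, 0.1 kcal/mol from the computed -40.4 kcal/mol, inside the class's margin of 0.5 kcal/mol; on this step the rule by the count of molecules is the closer of the two.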